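`CN1[CH2:6][CH:9]=[C:7](Br)[CH2:8]1`

The bonds H6-C6 and C8-H8 break, and the bond H6-H8 forms. H6 leaves from C6 and H8 leaves from C8, and both of these carbons are bonded to the ring nitrogen, which carries the methyl group. The ring of `CN1[CH2:6][CH:9]=[C:7](Br)[CH2:8]1` has five atoms: the nitrogen, C6, C9, C7 and C8. Bromine is bonded to C7 and stays there.

What becomes of the ring bonds on the way to `Cn1[cH:6][cH:9][c:7](Br)[cH:8]1`? C9-C7 drops to a single bond. C6-C9 rises to a double bond, and C7-C8 rises to a double bond.

What kind of step is this, then?

As drawn, from left to right, this step is a loss of dihydrogen from a five-membered ring (a 1,4-elimination across the ring).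

Where do the structures of the path come from? The saddle point and the minima on both sides were optimised at B3LYP-D3(BJ)/def2-SVP in the gas phase. Every other level here is a single point on those geometries.

How high is the saddle point? Unless something else is named, an energy here is an electronic energy at B3LYP-D3(BJ)/def2-SVP in the gas phase, and a barrier is counted from the reactant at its lowest located minimum. For the level of the optimisation, the calculation gives a barrier in electronic energy above the reactant at its lowest located minimum at B3LYP-D3(BJ)/def2-SVP in the gas phase that comes to 46.7 kcal/mol.

What do the single points make of that saddle point? The first of them yields a barrier in electronic energy above the reactant at its lowest located minimum at B3LYP/6-31G(d)//B3LYP-D3(BJ)/def2-SVP in the gas phase that comes to 51.2 kcal/mol. The second brings a barrier in electronic energy above the reactant at its lowest located minimum at M06-2X/def2-TZVP//B3LYP-D3(BJ)/def2-SVP in the gas phase that comes to 50.0 kcal/mol.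

And how do the two sides of the reaction stand, with `CN1CC=C(Br)C1` on the left and `Cn1ccc(Br)c1` plus dihydrogen on the right? The optimisation level has a reaction energy in electronic energy between the separate, relaxed molecules of the two sides at B3LYP-D3(BJ)/def2-SVP in the gas phase that comes to 5.6 kcal/mol. The first single point has a reaction energy in electronic energy between the separate, relaxed molecules of the two sides at B3LYP/6-31G(d)//B3LYP-D3(BJ)/def2-SVP in the gas phase that comes to 6.0 kcal/mol. The second single point has a reaction energy in electronic energy between the separate, relaxed molecules of the two sides at M06-2X/def2-TZVP//B3LYP-D3(BJ)/def2-SVP in the gas phase that comes to 5.3 kcal/mol.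

How far, then, does each single point lie from the barrier of the optimisation level? For the first of them, set against B3LYP-D3(BJ)/def2-SVP, B3LYP/6-31G(d)//B3LYP-D3(BJ)/def2-SVP raises the barrier, counted from the reactant at its lowest located minimum, by 4.5 kcal/mol, both in electronic energy in the gas phase. For the second, set against B3LYP-D3(BJ)/def2-SVP, M06-2X/def2-TZVP//B3LYP-D3(BJ)/def2-SVP raises the barrier, counted from the reactant at its lowest located minimum, by 3.3 kcal/mol, both in electronic energy in the gas phase.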